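Question: what does the step `Brc1ccc(-[n:2]2[n:9][n:5][c:6](-c3ccccc3)[n:3]2)cc1>>Brc1ccc([N-:2][N+:3]#[C:6]c2ccccc2)cc1.[N:9]#[N:5]` do to its bonds, and what does the count of molecules on its two sides say of its reaction energy? On the left, the ring atom N2 carries a bromophenyl group, with the bromine para to N2, and the ring carbon C6 carries a plain phenyl group. As drawn, from left to right, this step is a loss of dinitrogen from a 2-substituted tetrazole to a nitrile imine. The reactant, `Brc1ccc(-[n:2]2[n:9][n:5][c:6](-c3ccccc3)[n:3]2)cc1`, is a neutral tetrazole: a five-membered ring of four nitrogens and one carbon. The pair N9 and N5 joins N2 to C6 along one side of the ring; along the other side, N3 alone lies between them. Two ring bonds break in this step: N2-N9 and C6-N5. These two cuts leave N9 and N5 as a separate molecule, dinitrogen, `[N:9]#[N:5]`. What remains of the ring is the nitrile imine `Brc1ccc([N-:2][N+:3]#[C:6]c2ccccc2)cc1`. No new bond joins two atoms that were apart on the left; C6-N3 and N9-N5 are bonds of the ring that stand as triple bonds on the right. In the nitrile imine, N2, N3 and C6 form an unbranched chain, with the bromophenyl group at the N2 end and the phenyl group at the C6 end. N2 bears a formal negative charge there and N3 a formal positive charge, while the reactant is drawn with formal charges on none of its atoms. A reaction energy here is the product side's energy less the reactant side's, taken between the separate, relaxed molecules of the two sides; energies, geometries and harmonic frequencies alike come from B3LYP-D3(BJ)/def2-SVP, gas phase; throughout this class one molecule becomes two; 298.15 K, every species an ideal gas at 1 atm. This step's reaction energy is 20.7 kcal/mol in electronic energy and 3.6 kcal/mol in free energy: a correction of -17.1 kcal/mol. By itself the entropy term is -13.9 kcal/mol: each of the two products has translation and rotation of its own, where the one reactant had a single share; zero-point energy and thermal enthalpy make up the other -3.2 kcal/mol of the correction. Over 8,144 computed steps of every class in which one molecule becomes two (up to 24 non-hydrogen atoms), around a median of -15.1 kcal/mol, four in five of the corrections lie from -17.1 kcal/mol to -13.3 kcal/mol; a step of an unknown class can go by this: take 15.1 kcal/mol off its electronic reaction energy, give or take 2.0 kcal/mol. The margin is too narrow for some kinds of splitting, though, which take off about 18 kcal/mol. Narrowed to this class (274 counted steps) the median correction is -16.5 kcal/mol and four in five fall between -17.2 kcal/mol and -15.7 kcal/mol; this step lies inside that range. The finer rule puts the reaction energy in free energy of a further step of the class at its electronic reaction energy less 16.5 kcal/mol, margin 0.8 kcal/mol, as far as that range reaches from the median; the two margins come from how far the corrections scatter; the error of the level itself is in neither. On this step, by the count of molecules alone, 20.7 kcal/mol less 15.1 kcal/mol gives 5.6 kcal/mol, 2.0 kcal/mol from the computed 3.6 kcal/mol: inside the count's margin of 2.0 kcal/mol. Worked with the class's median, 20.7 kcal/mol less 16.5 kcal/mol comes to 4.2 kcal/mol, 0.6 kcal/mol from the computed 3.6 kcal/mol, inside the class's margin of 0.8 kcal/mol; on this step the class's rule is the closer of the two.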